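`[H]/N=[CH:9]\[CH2:4]/[CH:3]=[N:5]/[H].C[C-:8]=[NH2+:6]`

Let us start with the bonds. C4-C8 forms, C3-C9 forms and N5-H6 forms; C4-C9 breaks and N6-H6 breaks. C3-N5, drawn double in the reactant, drops to a single bond. The two molecules on the board are `[H]/N=[CH:9]\[CH2:4]/[CH:3]=[N:5]/[H]` and `C[C-:8]=[NH2+:6]`, and what we want to reach is `[H]/N=[CH:9]\[CH:3]([NH2:5])[CH2:4]/[C:8](C)=[N:6]/[H]`.

We read the connectivity slowly. In the bis-imine, the methylene carbon C4 sits between the two imine carbons C3 and C9. In the product C3 is the one in the middle: it carries the amino group, it is joined to C9 on one side and to C4 on the other, and C4 now holds C8, the carbon that bore the formal negative charge. H6 leaves the positively charged N6 and ends on N5, and N6 remains as an imine nitrogen with one hydrogen. All of this happens in the same step, through one saddle point. The saddle point and the minima on both sides are optimised at B3LYP-D3(BJ)/def2-SVP in the gas phase; the other levels are single points on those structures.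

Now our questions. How high is the barrier for so much reorganisation? And how far does that number differ between the levels we have?

We need a convention for the energies: what follows is electronic energy at B3LYP-D3(BJ)/def2-SVP in the gas phase wherever nothing else is named, with each barrier counted from the separated molecules. For this saddle point we write on the board that, keeping the structures of the saddle point and of the minima on both sides as B3LYP-D3(BJ)/def2-SVP gave them, the barrier in electronic energy above the separated molecules in the gas phase is 44.7 kcal/mol at B3LYP-D3(BJ)/def2-SVP, 50.1 kcal/mol at B3LYP/def2-SVP and 51.6 kcal/mol at M06-2X/def2-TZVP.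

That leaves the differences, taken level by level in the same order. For the first of the single-point levels, set against B3LYP-D3(BJ)/def2-SVP, B3LYP/def2-SVP//B3LYP-D3(BJ)/def2-SVP raises the barrier, counted from the separated molecules, by 5.4 kcal/mol, both in electronic energy in the gas phase. For the second, set against B3LYP-D3(BJ)/def2-SVP, M06-2X/def2-TZVP//B3LYP-D3(BJ)/def2-SVP raises the barrier, counted from the separated molecules, by 6.9 kcal/mol, both in electronic energy in the gas phase.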